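Which bonds change in the reaction `C[N-:5][N+:3]#[C:7]c1ccc(F)cc1.Br[C:1]#[CH:9]>>C[n:5]1[n:3][c:7](-c2ccc(F)cc2)[c:1](Br)[cH:9]1`, and what does the calculation say of its barrier? The step drawn here, read from left to right, is a 1,3-dipolar cycloaddition of a nitrile imine to an alkyne. Two bonds have to be made, C7-C1 and N5-C9, and none has to be broken. The nitrile imine `C[N-:5][N+:3]#[C:7]c1ccc(F)cc1` supplies the three-atom chain N5, N3, C7. N5 bears a methyl group and the formal negative charge, N3 bears the formal positive charge, and C7 bears a phenyl ring with fluorine in the para position. The alkyne `[CH:9]#[C:1]Br` supplies the two atoms C1 and C9: C1 carries bromine and C9 carries hydrogen. C7-N3 is drawn as a triple bond in the nitrile imine and C1-C9 as a triple bond in the alkyne; in the product `C[n:5]1[cH:9][c:1](Br)[c:7](-c2ccc(F)cc2)[n:3]1` each is a bond of the ring. That product is a pyrazole, a five-membered ring of N5, N3, C7, C1 and C9 with no formal charges. Its bromine stands on the ring carbon next to the aryl-bearing C7, and its ring hydrogen stands on the carbon next to the methyl-bearing N5. The level is B3LYP-D3(BJ)/def2-SVP throughout, and the kind of energy is electronic; as its zero a barrier has the separated molecules; every structure stays as optimised in the gas phase; a solvent model changes the energy alone. This step has a barrier of 4.3 kcal/mol in the gas phase and one of 5.0 kcal/mol in a conductor-like polarizable continuum model of toluene: the change of medium shifts the barrier by +0.7 kcal/mol. Among the steps counted for the class, 341 in all, the shift of the barrier has +1.2 kcal/mol as its median and +0.8 kcal/mol to +1.7 kcal/mol as the span of eight in ten; this step is one of the counted; it lies below that span. Turning to a further step of this class, add 1.2 kcal/mol to the value in the gas phase, and the result estimates that step's barrier in the conductor-like model of toluene; the margin that goes with the estimate is 0.5 kcal/mol, the span's greatest distance from the median; no error of a continuum model is in that margin, only the spread of the shift. Taking this step as the case, 4.3 kcal/mol plus 1.2 kcal/mol is 5.5 kcal/mol; computed in the conductor-like model of toluene, the barrier is 5.0 kcal/mol, and that leaves 0.5 kcal/mol, inside the margin; the barrier in the gas phase, left as it is, lies 0.7 kcal/mol from the value computed in the conductor-like model of toluene; the margin goes by the span's longer side, so a step past the end that lies nearer the median may still be inside it.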